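In `[CH2:7]=[N+:4]=[N-:8].CCO[C:1]1=[CH:2]CCCC1>>CCO[C@:1]12CCCC[C@H:2]1[N:8]=[N:4][CH2:7]2` two bonds have to be made, C7-C1 and N8-C2, and no bond is broken outright. C7-N4 drops to a single bond, and C1-C2 drops to a single bond. The step drawn here, read from left to right, is a 1,3-dipolar cycloaddition of a diazo compound to an alkene. The molecule `[CH2:7]=[N+:4]=[N-:8]` brings a methylene end, C7, joined to N4, which carries a formal positive charge, and then N8, which carries a formal negative one. The other molecule, `CCO[C:1]1=[CH:2]CCCC1`, is a six-membered carbocycle whose double bond runs between C1, which bears the ethoxy group, and C2, which bears one hydrogen. C7 joins C1 and N8 joins C2, so the five atoms C7, N4, N8, C2 and C1 make up a new ring fused to the carbocycle. In the product, `CCO[C@:1]12CCCC[C@H:2]1[N:8]=[N:4][CH2:7]2`, both nitrogens are neutral, and N4 and N8 are drawn doubly bonded on both sides of the arrow. At the saddle point the reacting atoms form a ring of five atoms.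

What does the climb to that saddle point cost? From which starting point is it counted, and how far does the value move when the same structures are taken to other levels?

Unless the sentence names something else, read every energy as electronic energy at ωB97M-V/def2-TZVP on geometries from B3LYP-D3(BJ)/def2-SVP in the gas phase and every barrier as measured from the separated molecules. The climb to the saddle point comes out as a barrier of 25.8 kcal/mol at ωB97M-V/def2-TZVP//B3LYP-D3(BJ)/def2-SVP in the gas phase, in electronic energy, above the separated molecules. That zero is one of two on this path. The minimum at the reactant end, where the two partners sit as a complex, is the other, and from it the same saddle point carries a barrier of 29.1 kcal/mol at ωB97M-V/def2-TZVP//B3LYP-D3(BJ)/def2-SVP in the gas phase, in electronic energy, above the complex of the two partners. How far apart do the two zeros lie for the method that produced the geometries? Counted from the complex of the two partners the barrier in electronic energy at B3LYP-D3(BJ)/def2-SVP in the gas phase is 5.7 kcal/mol higher than counted from the separated molecules. The depth of the complex is no sharp number here: in a double-zeta basis close partners borrow each other's basis functions, and that lowers both the complex and the transition state by a few kcal/mol against the separated molecules.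

Now the structures stay fixed and the method and basis set change. Keeping the structures of the saddle point and of the minima on both sides as B3LYP-D3(BJ)/def2-SVP gave them, the barrier in electronic energy above the separated molecules in the gas phase is 21.6 kcal/mol at B3LYP-D3(BJ)/def2-SVP, 28.4 kcal/mol at B3LYP/6-31G(d), 19.4 kcal/mol at B3LYP-D3(BJ)/6-31G(d), 25.0 kcal/mol at ωB97X-D/def2-SVP and 25.8 kcal/mol at ωB97M-V/def2-TZVP. Each of these values can also be read against the one from the method that produced the geometries. From B3LYP-D3(BJ)/def2-SVP to B3LYP/6-31G(d)//B3LYP-D3(BJ)/def2-SVP the barrier, counted from the separated molecules, rises by 6.8 kcal/mol; both barriers are in electronic energy in the gas phase. Next, from B3LYP-D3(BJ)/def2-SVP to B3LYP-D3(BJ)/6-31G(d)//B3LYP-D3(BJ)/def2-SVP the barrier, counted from the separated molecules, falls by 2.2 kcal/mol; both barriers are in electronic energy in the gas phase. Last, from B3LYP-D3(BJ)/def2-SVP to ωB97X-D/def2-SVP//B3LYP-D3(BJ)/def2-SVP the barrier, counted from the separated molecules, rises by 3.4 kcal/mol; both barriers are in electronic energy in the gas phase.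

Where does the step lead? The path shows a reaction energy of -21.6 kcal/mol at B3LYP-D3(BJ)/def2-SVP in the gas phase, in electronic energy, between the minima at the two ends of the path. The step has a reaction energy of -30.3 kcal/mol at ωB97M-V/def2-TZVP//B3LYP-D3(BJ)/def2-SVP in the gas phase, in electronic energy, between the minima at the two ends of the path.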